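The bonds to be made and broken can be read off the reaction as drawn: `O=c1o[cH:9][cH:1][cH:4][c:7]1C(F)(F)F.CN(C)C(=O)[C:6]#[CH:8]>>CN(C)C(=O)[C:6]1=[CH:8][C@@:7]2(C(F)(F)F)C(=O)O[C@@H:9]1[CH:1]=[CH:4]2`. As drawn, from left to right, this step is a Diels-Alder reaction of a 2-pyrone with an alkyne. Two bonds form, C7-C8 and C9-C6. No bond is broken outright; four bonds change order instead. The first molecule, `O=c1o[cH:9][cH:1][cH:4][c:7]1C(F)(F)F`, is a six-membered ring of five carbons and one oxygen. C7 carries the trifluoromethyl group and is bonded to the ring carbonyl carbon, which is in turn bonded to the ring oxygen. C4 and C1 each bear a hydrogen. C9 also bears a hydrogen and is bonded to the ring oxygen. The four carbons C7, C4, C1 and C9 form the diene unit, with double bonds at C7-C4 and C1-C9, and its two ends are C7 and C9. The second molecule, `[CH:8]#[C:6]C(=O)N(C)C`, is an alkyne with a triple bond at C8-C6. C8 bears a hydrogen, and C6 bears the dimethylamide group through that group's carbonyl carbon. C8 bonds to C7, and C6 bonds to C9. In the same step, C7-C4 drops to a single bond, C1-C9 drops to a single bond, C4-C1 rises to a double bond, and the triple bond C8-C6 becomes a double bond. New in the product is a six-membered carbocycle of C7, C8, C6, C9, C1 and C4. The ring carbonyl carbon and ring oxygen of the pyrone now span it as a lactone bridge between C7 and C9. C7 bears four carbon neighbours, one of them the carbon of the trifluoromethyl group. Geometries from B3LYP-D3(BJ)/def2-SVP; on them electronic energies in the gas phase, barriers from the separated molecules. Between B3LYP-D3(BJ)/def2-SVP and B3LYP-D3(BJ)/def2-TZVP this step's barrier moves by +4.1 kcal/mol: from 13.6 kcal/mol to 17.7 kcal/mol. The class's own record, 77 steps computed alike: a median move of +3.7 kcal/mol, eight of ten from +3.1 kcal/mol to +4.6 kcal/mol: this step lies inside that span. The barrier at B3LYP-D3(BJ)/def2-SVP with the class's median added came within 0.9 kcal/mol of the barrier at B3LYP-D3(BJ)/def2-TZVP in eight of ten or more of these steps: allow for as much on a next step of the class. This step's own sum, 17.3 kcal/mol, misses its barrier at B3LYP-D3(BJ)/def2-TZVP by 0.4 kcal/mol: within the allowance; taken as it is, the barrier at B3LYP-D3(BJ)/def2-SVP misses that at B3LYP-D3(BJ)/def2-TZVP by 4.1 kcal/mol; this step is one of the 77 steps counted.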